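The groups at the reacting atoms can be read from the reaction as drawn: `[CH2:2]=[N+:9]=[N-:5].COC(=O)[C:8](NC(C)=O)=[CH2:7]>>COC(=O)[C@:8]1(NC(C)=O)[CH2:2][N:9]=[N:5][CH2:7]1`. As drawn, from left to right, this step is a 1,3-dipolar cycloaddition of a diazo compound to an alkene.

What does the left-hand molecule bring? It is diazomethane, `[CH2:2]=[N+:9]=[N-:5]`, a chain of three atoms: C2, N9 and N5. C2 carries two hydrogens and no other substituent. N9, in the middle of the chain, carries a formal positive charge. N5, at the end of the chain, carries a formal negative charge and has no substituent.

What sits at the alkene? In `[CH2:7]=[C:8](NC(C)=O)C(=O)OC` the double bond joins C8 to C7. C7 is a methylene end with two hydrogens. C8 carries no hydrogen. It bears a methyl ester group, attached through the carbonyl carbon, and an acetylamino group, attached through its nitrogen. Both substituents of the alkene therefore stand on one carbon.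

Which atoms meet? The two ends of the chain meet the two ends of the double bond, and two bonds form. The C2-C8 bond forms between the diazo carbon and the carbon with the two groups. The N5-C7 bond forms between the end nitrogen and the methylene end.

What becomes of the drawn double bonds? C2-N9 drops to a single bond, and C8-C7 drops to a single bond. Every atom of both molecules stays in the one product.

What is new in `COC(=O)[C:8]1(NC(C)=O)[CH2:2][N:9]=[N:5][CH2:7]1`? It has a ring of five atoms, three carbons and two nitrogens, with a double bond between the nitrogens and no formal charges. C8 now bears the ester group, the acetylamino group, C2 and C7.

The geometries come from B3LYP-D3(BJ)/def2-SVP; the barriers, electronic energies in the gas phase, count from the separated molecules. 16.2 kcal/mol at M06-2X/def2-TZVP, 15.2 kcal/mol at ωB97M-V/def2-TZVP: this step's barrier moves by -1.0 kcal/mol between the two. Over 633 steps of the class, computed alike, that change has a median of -1.5 kcal/mol; its middle eight tenths run from -2.0 kcal/mol to -0.9 kcal/mol: this step lies inside that span. A next step of this class computed alike: its barrier at M06-2X/def2-TZVP plus the class's median, give or take 0.6 kcal/mol, is what to expect at ωB97M-V/def2-TZVP: it held in eight of ten or more of these steps. For this step the sum is 14.7 kcal/mol and the barrier at ωB97M-V/def2-TZVP 15.2 kcal/mol: 0.5 kcal/mol apart, within the allowance.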